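The case opens with what a forecaster had in front of it: the drawn structures and the bonds that change, and no computed number, neither an energy nor a distance. What it could not see was any geometry of the transition state.

The step as drawn is `CC(=O)O/[CH:8]=[CH:3]/[CH:9]=[CH2:5].c1coc(C[CH:7]=[O:4])c1>>CC(=O)O[C@H:8]1[CH:3]=[CH:9][CH2:5][O:4][C@H:7]1Cc1ccco1`. The step drawn here, read from left to right, is a hetero-Diels-Alder reaction of a diene with a heterodienophile. Partner A is `[CH2:5]=[CH:9]/[CH:3]=[CH:8]/OC(C)=O`, which bears C3, C5, C8 and C9, and partner B is `[O:4]=[CH:7]Cc1ccco1`, which bears O4 and C7. In partner A the acetoxy group stands on the terminal carbon C8, and the other terminus, C5, is an unsubstituted methylene end. In partner B the carbonyl carbon C7 bears a methylene group that leads to a furan ring. Two bonds form, C8-C7 and C5-O4. C3-C9 rises to a double bond in the drawn product, while C8-C3, C9-C5 and C7-O4 each drop to a single bond. The drawn product has a six-membered ring that holds one oxygen atom.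

From the structures alone, the forecaster reasoned that the acetoxy oxygen would donate electron density into the diene. It mistook C8 for the more nucleophilic terminus, which with a donor on C8 is the far carbon C5, and on that premise it expected C8 to meet the electrophilic carbonyl carbon C7. The forecaster judged the aldehyde an unactivated carbonyl, since its furanylmethyl group should neither withdraw electrons strongly nor conjugate with the carbonyl. It expected a high barrier for that partner, and it thought that the entropy lost in a bimolecular step would add to the free-energy barrier. The forecaster expected C8-C7 to form first and to be the shorter of the two forming bonds at the transition state. It reasoned that C5-O4 would lag and stay long, since it mistook oxygen for the less nucleophilic end of the carbonyl toward the unsubstituted diene terminus, though oxygen is in fact a carbonyl's more nucleophilic end. The forecaster concluded that the transition state would be central, with the carbon-carbon bond somewhat past the midpoint and the carbon-oxygen bond early.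

Turning to the calculation, here the level is PBE0-D3(BJ)/def2-SVP//B3LYP-D3(BJ)/def2-SVP in the gas phase, energies are told in free energy (low modes after Grimme, 1 M) and a barrier is measured from the separated molecules, save where something else is named. The addition of partner A to partner B has a 30.8 kcal/mol barrier above the separated molecules, in free energy (low modes after Grimme, 1 M) at PBE0-D3(BJ)/def2-SVP//B3LYP-D3(BJ)/def2-SVP in the gas phase. The blind forecast of 31.0 kcal/mol for the barrier in free energy (low modes after Grimme, 1 M) above the separated molecules at PBE0-D3(BJ)/def2-SVP//B3LYP-D3(BJ)/def2-SVP in the gas phase turned out 0.2 kcal/mol too high, which counts as a hit. Past the saddle point the path ends in the product, with a reaction energy of -16.3 kcal/mol between the separate, relaxed molecules of the two sides, in free energy (low modes after Grimme, 1 M) at PBE0-D3(BJ)/def2-SVP//B3LYP-D3(BJ)/def2-SVP in the gas phase. On the frontier orbitals of the two partners, the gap from the HOMO of partner A to the LUMO of partner B at B3LYP-D3(BJ)/def2-SVP, 5.3 eV, and the gap from the HOMO of partner B to the LUMO of partner A at B3LYP-D3(BJ)/def2-SVP, 5.3 eV, are about the same.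

The saddle point itself has a single imaginary frequency of 567i cm-1, and along the path the bonds change in one stage. In the optimised structure there is a C8-C7 distance of 2.06 Å at the transition state. The forecast of 2.05 Å for C8-C7 turned out 0.01 Å too short, which counts as a hit. The carbon-oxygen bond comes in with a C5-O4 distance of 1.97 Å. The forecast of 2.35 Å for C5-O4 turned out 0.38 Å too long. The guess that C8-C7 would be the shorter of the two forming bonds did not hold. In the product ring the same two bonds have a C8-C7 distance of 1.54 Å at the product end of the path and a C5-O4 distance of 1.41 Å.

The next question is how far the bonds have come, and bond orders are Wiberg bond orders in the IAO basis and charges are IAO charges, at B3LYP-D3(BJ)/def2-SVP. The bond order of C8-C7 at the transition state, 0.45, and that of C5-O4, 0.40, are about the same. Among the bonds of the diene, the structure has C3-C9 with a bond order of 1.45 at the transition state, C8-C3 with a bond order of 1.35 and C9-C5 with a bond order of 1.44. The carbonyl bond appears as C7-O4 with a bond order of 1.42. Between the partners, partner A has given up 0.18 e of charge at the transition state, and partner B has taken up 0.18 e of charge at the transition state. Measured along the forming bonds, C8-C7 stands at 46% of its change in bond order at the transition state, and C5-O4 stands at 41% of its change in bond order. On average the two forming bonds stand at 44% of their change in bond order, with a synchronicity of 0.94 at the transition state. The blind forecast that the transition state would be central holds: this is a central transition state. On the same geometries the more reliable ωB97M-V/def2-TZVP puts this step's barrier 7.3 kcal/mol higher than PBE0-D3(BJ)/def2-SVP does. For steps of this kind ωB97M-V/def2-TZVP puts the reaction energy about 7 kcal/mol higher than PBE0-D3(BJ)/def2-SVP does, which would make it about -9 kcal/mol in free energy for this step.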